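`C[B:8](C)[CH2:1]/[CH:5]=[CH:9]\c1cccc(F)c1`

Boron B8 carries two methyl groups and sits on the methylene end C1. C1 is joined to C5, and C5 is double-bonded to C9, which carries a phenyl ring with fluorine in the meta position. The step as drawn is `C[B:8](C)[CH2:1]/[CH:5]=[CH:9]\c1cccc(F)c1>>C[B:8](C)[C@@H:9](c1cccc(F)c1)[CH:5]=[CH2:1]`. B8-C9 forms and B8-C1 breaks, while C1-C5 rises to a double bond and C5-C9 drops to a single bond. As drawn, from left to right, this step is a 1,3-borotropic shift of an allylboron compound.

The forecaster pictured one suprafacial migration through a cyclic transition state. The forecaster reasoned that the empty orbital on boron would be a low-lying acceptor and that the allyl fragment would be a good donor. It expected slight help from the aryl ring on C9, since positive character should build there. It expected the meta fluorine to trim that help. Boron arriving at a secondary, aryl-bearing carbon should cost a little as well.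

For the end of the step, the forecaster reasoned that the product would lose the conjugation between alkene and ring. It reasoned that the product would also trade an internal double bond for a terminal one. Boron on the benzylic carbon should win back part of that loss. The cis arrangement in the reactant should give back a part too. The forecaster concluded that the product would lie above the reactant.

Unless something else is named, an energy here is an electronic energy at ωB97M-V/def2-TZVP on geometries from B3LYP-D3(BJ)/def2-SVP in the gas phase, and a barrier is counted from the reactant at its lowest located minimum. The calculation gives a barrier of 13.7 kcal/mol in electronic energy above the reactant at its lowest located minimum at ωB97M-V/def2-TZVP//B3LYP-D3(BJ)/def2-SVP in the gas phase. On the climb, the blind forecast of 14.0 kcal/mol for the barrier in electronic energy above the reactant at its lowest located minimum at ωB97M-V/def2-TZVP//B3LYP-D3(BJ)/def2-SVP in the gas phase lies 0.3 kcal/mol over the calculated value and counts as a hit.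

Zero-point energy comes next, with a barrier of 14.7 kcal/mol in electronic energy with zero-point energy above the reactant at its lowest located minimum at ωB97M-V/def2-TZVP//B3LYP-D3(BJ)/def2-SVP in the gas phase. Then stands a barrier of 13.8 kcal/mol in enthalpy above the reactant at its lowest located minimum at ωB97M-V/def2-TZVP//B3LYP-D3(BJ)/def2-SVP in the gas phase. Free energy follows, with a barrier of 17.8 kcal/mol in free energy (harmonic, 1 atm) above the reactant at its lowest located minimum at ωB97M-V/def2-TZVP//B3LYP-D3(BJ)/def2-SVP in the gas phase. The treatment after Grimme gives each vibration an entropy between that of a harmonic oscillator and that of a free rotor, closer to the rotor the softer the vibration, while zero-point energy and enthalpy stay harmonic. That treatment yields a barrier of 16.3 kcal/mol in free energy (low modes after Grimme, 1 atm) above the reactant at its lowest located minimum at ωB97M-V/def2-TZVP//B3LYP-D3(BJ)/def2-SVP in the gas phase. Moving the standard state gives a barrier of 17.8 kcal/mol in free energy (harmonic, 1 M) above the reactant at its lowest located minimum at ωB97M-V/def2-TZVP//B3LYP-D3(BJ)/def2-SVP in the gas phase. The same move with the soft vibrations treated after Grimme gives a barrier of 16.3 kcal/mol in free energy (low modes after Grimme, 1 M) above the reactant at its lowest located minimum at ωB97M-V/def2-TZVP//B3LYP-D3(BJ)/def2-SVP in the gas phase.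

The geometries can stay put while the method changes. With the saddle point and the minima on both sides kept as optimised at B3LYP-D3(BJ)/def2-SVP, the barrier in electronic energy above the reactant at its lowest located minimum in the gas phase comes to 16.9 kcal/mol at B3LYP-D3(BJ)/def2-SVP, 12.4 kcal/mol at PBE0-D3(BJ)/def2-TZVP, 15.1 kcal/mol at ωB97X-D/def2-TZVP and 13.7 kcal/mol at ωB97M-V/def2-TZVP. Set against the level of the geometries, in electronic energy in the gas phase, the change from B3LYP-D3(BJ)/def2-SVP to PBE0-D3(BJ)/def2-TZVP//B3LYP-D3(BJ)/def2-SVP lowers the barrier, counted from the reactant at its lowest located minimum, by 4.5 kcal/mol. In electronic energy in the gas phase, the change from B3LYP-D3(BJ)/def2-SVP to ωB97X-D/def2-TZVP//B3LYP-D3(BJ)/def2-SVP lowers the barrier, counted from the reactant at its lowest located minimum, by 1.8 kcal/mol.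

Two solvents, each with two continuum models, come last. Going from the gas phase to a conductor-like polarizable continuum model of acetonitrile at B3LYP-D3(BJ)/def2-SVP, in electronic energy, moves the barrier, counted from the reactant at its lowest located minimum, by 0.3 kcal/mol, which counts as about the same, and going from the gas phase to the SMD (solvation model based on density) continuum model of acetonitrile at B3LYP-D3(BJ)/def2-SVP, in electronic energy, moves the barrier, counted from the reactant at its lowest located minimum, by 0.2 kcal/mol, which counts as about the same. Going from the gas phase to a conductor-like polarizable continuum model of toluene at B3LYP-D3(BJ)/def2-SVP, in electronic energy, moves the barrier, counted from the reactant at its lowest located minimum, by 0.2 kcal/mol, which counts as about the same, and going from the gas phase to the SMD (solvation model based on density) continuum model of toluene at B3LYP-D3(BJ)/def2-SVP, in electronic energy, moves the barrier, counted from the reactant at its lowest located minimum, by 0.4 kcal/mol, which counts as about the same.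

Now for where the step leads. The path ends with a 3.1 kcal/mol reaction energy in electronic energy between the minima at the two ends of the path at ωB97M-V/def2-TZVP//B3LYP-D3(BJ)/def2-SVP in the gas phase. The geometry level gives a 4.6 kcal/mol reaction energy in electronic energy between the minima at the two ends of the path at B3LYP-D3(BJ)/def2-SVP in the gas phase. The two molecules on their own show a 2.9 kcal/mol reaction energy in electronic energy between the separate, relaxed molecules of the two sides at ωB97M-V/def2-TZVP//B3LYP-D3(BJ)/def2-SVP in the gas phase. The blind forecast of 4.0 kcal/mol for the reaction energy in electronic energy between the separate, relaxed molecules of the two sides at ωB97M-V/def2-TZVP//B3LYP-D3(BJ)/def2-SVP in the gas phase lies 1.1 kcal/mol over the calculated value and counts as a hit.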